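What does the transition state of the step `c1ccccc1CCc1cc[n:2]c2c1cccc2O.C[CH2:5][Br:7]>>C[CH2:5][n+:2]1c2c(c(CCc3ccccc3)cc1)cccc2O.[Br-:7]` look like, and how high is its barrier?

The nitrogen N2 sits in a fused two-ring heteroarene. One of its neighbours is an unsubstituted ring carbon and the other is a fusion carbon, and next to that fusion carbon stands the ring carbon with the hydroxyl group. The ring carbon opposite N2 carries a phenethyl chain. The reacting carbon C5 is a methylene group bonded to a methyl group and to Br7. The bond N2-C5 forms and the bond C5-Br7 breaks, and two neutral reactants give a cation and the bromide anion.

The change drawn is an SN2 attack on an alkyl halide by the ring nitrogen of a pyridine-type heteroarene.

From these structures one would expect a separated pair of charges to be costly. The forecaster reasoned that the transition state would have to pay for this charge separation from electrostatics alone, so the barrier should be high. The forecaster expected the methyl group on C5 to add to that barrier. It thought that the hydroxyl group would tie up the lone pair of N2 and that this contact would have to weaken during the attack. For the geometry, the forecaster reasoned that bromide would have to be largely gone from C5 at the saddle point, so C5-Br7 should be strongly stretched. The forecaster expected N2-C5 to remain clearly longer than in the product, and it thought that the hydroxyl group would keep that distance slightly long.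

What do the two reacting bonds look like at the transition state? The computed structure has lengths of 1.90 Å for N2-C5 and 2.59 Å for C5-Br7 at the saddle point. Beside it stand the two outer pictures, with a C5-Br7 separation of 1.96 Å at the reactant end of the path and N2-C5 at 1.49 Å at the path's end. Concerning the bond to nitrogen, the blind guess of 2.03 Å for N2-C5 at the saddle point proved 0.13 Å too long. The guess of 2.52 Å for C5-Br7 ended up 0.07 Å too short.

GFN2-xTB yielded both the charges and the Wiberg bond orders. The same geometry has a bond order of 0.45 for N2-C5 at the saddle point and a bond order of 0.43 for C5-Br7. Which partner gives up electrons? The substrate has given up charge at the transition state, and the bromoethane has taken up charge at the saddle point.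

A neural network potential named OrbMol v2 yielded both geometries and energies. Now the height of the step: the scale is gas-phase free energy (Grimme's treatment of low modes, at 298 K and 1 atm), from the complex of both partners, unless noted. The step has a barrier that comes to 45.3 kcal/mol. The blind guess of 31.0 kcal/mol for the barrier proved 14.3 kcal/mol too low. A single initial conformer stands behind the barrier. The potential approximates ωB97M-V/def2-TZVPD.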